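How much does the barrier of this step depend on the calculation, and what should I allow for on a next step of its kind?

Start with the groups around the reacting atoms, as drawn: `C/[N:8]=[CH:6]/[CH:4]=[CH:3]\[O:7][C:9](=O)CC#N>>C[N:8](/[CH:6]=[CH:4]\[CH:3]=[O:7])[C:9](=O)CC#N`. As drawn, from left to right, this step is a 1,5-shift of an acyl group from oxygen to nitrogen.

The reactant, `C/[N:8]=[CH:6]/[CH:4]=[CH:3]\[O:7][C:9](=O)CC#N`, is an open chain with an imine at one end and an enol ester at the other. N8 carries a methyl group and is doubly bonded to C6. C6, C4 and C3 each carry one hydrogen, and C4 and C3 are joined by a double bond. O7 is bonded to C3 and links it to C9, the carbonyl carbon of the acyl group, whose other substituent is a methylene bearing a cyano group.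

In this step, N8-C9 forms and O7-C9 breaks. C6-C4 and C3-O7 each rise to a double bond, while N8-C6 and C4-C3 each drop to a single bond. In the product, `C[N:8](/[CH:6]=[CH:4]\[CH:3]=[O:7])[C:9](=O)CC#N`, N8 is an amide nitrogen bearing the acyl group, and C3 and O7 form an aldehyde group.

On geometries from B3LYP-D3(BJ)/def2-SVP throughout: electronic energies in the gas phase, with barriers from the reactant at its lowest located minimum. From B3LYP/def2-SVP to B3LYP-D3(BJ)/def2-SVP this step's barrier goes from 11.1 kcal/mol to 6.9 kcal/mol: by -4.2 kcal/mol. In its class, 146 steps computed alike, the same change comes to -3.3 kcal/mol in the median and to between -4.8 kcal/mol and -0.8 kcal/mol in eight of ten: this step lies inside that span. The barrier at B3LYP-D3(BJ)/def2-SVP of a next step computed alike is estimated by its barrier at B3LYP/def2-SVP with the class's median added, give or take 2.5 kcal/mol: in the class itself that held for eight of ten or more of the steps. With nothing added this step's barriers at B3LYP/def2-SVP and at B3LYP-D3(BJ)/def2-SVP lie 4.2 kcal/mol apart; the class's median added gives a sum of 7.8 kcal/mol, 0.9 kcal/mol away: within the allowance. This step belongs to the 146 steps counted.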